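`[CH:9]#[N+:5][CH2-:4].COC(=O)O[CH:1]=[CH2:2]>>COC(=O)O[C@H:1]1[CH2:4][N:5]=[CH:9][CH2:2]1`

`CC[C:9]#[N+:5][CH2-:4].COC(=O)O[CH:1]=[CH2:2]>>CC[C:9]1=[N:5][CH2:4][C@@H:1](OC(=O)OC)[CH2:2]1`

The two reactions drawn here belong to one class: read from left to right, each is a 1,3-dipolar cycloaddition of a nitrile ylide to an alkene.

The single change between the two structures sits on C9: the hydrogen member has a hydrogen atom there, and the ethyl member has an ethyl group. Everything else in the starting materials is the same. Each ylide has the reacting chain C9, N5, C4: C9 is triple-bonded to N5, N5 carries the formal plus charge, and C4 is a methylene end with the formal minus charge. The alkene is vinyl methyl carbonate in both members, with C1 bearing the carbonate oxygen and C2 as the bare methylene end of the double bond. Two new bonds form, C9-C2 and C4-C1, and no bond breaks outright. C2-C1 drops to a single bond, and the triple bond on C9 becomes a carbon-nitrogen double bond. C9 is one of the atoms that gains a new bond, so the changed group stands directly on a reacting atom. Each product is a five-membered ring of C1, C4, N5, C9 and C2, with the methyl carbonate group on C1.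

Both kinds of energy rest on the geometries computed at B3LYP-D3(BJ)/def2-SVP, and the harmonic frequencies are computed there too; the zero of both barriers is the separated molecules; which barrier is the lower is said only for gaps over 1.0 kcal/mol; every barrier below is computed at B3LYP-D3(BJ)/def2-SVP in the gas phase; a free energy here means 298.15 K and an ideal gas at 1 atm for every molecule; two freely moving molecules have become one body at the saddle point, which trades translation and rotation for vibration, and the free energy counts this trade where the electronic energy does not.

The hydrogen member's barrier stands at 4.8 kcal/mol and the ethyl member's at 2.9 kcal/mol in electronic energy; between the two lies a gap of 1.9 kcal/mol, the ethyl member being the lower.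

The hydrogen member comes to a barrier of 18.0 kcal/mol in free energy, the ethyl member to one of 16.0 kcal/mol: the ethyl member has the lower barrier, by 2.0 kcal/mol.

The barriers move by +13.2 kcal/mol for the hydrogen member and by +13.1 kcal/mol for the ethyl member between electronic energy and free energy; the gap between the two, counted as the ethyl member's barrier less the hydrogen member's, changes from -1.9 kcal/mol to -2.0 kcal/mol, by 0.1 kcal/mol.

Among 84 counted pairs that 96 reactions of the class form, the same change of the kind of energy moves a barrier by 13.1 kcal/mol in the median and a pair's gap by 0.3 kcal/mol, sizes without sign; eight of ten gaps move by 0.7 kcal/mol or less; taken over the 57 pairs whose gap is called in electronic energy: the same order in free energy in 55, the other order in none, too close to call in 2; this pair is among those counted.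

With a further pair of the class in view, the gap in electronic energy stands for the gap in free energy, give or take 0.7 kcal/mol in eight cases of ten; a barrier by itself moves by 13.1 kcal/mol in the median, at least twice as far as a gap (0.3 kcal/mol); these numbers leave aside how near the harmonic treatment comes to the truth.

This pair's gap moves by 0.1 kcal/mol, within the allowance of 0.7 kcal/mol; the pair's order holds: the ethyl member has the lower barrier in electronic energy and in free energy.

How often such an estimate holds was counted on some computed cases of the class; for further cases it may hold less often.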